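Study notes on one ring, for later. In `CC[n:8]1[n:5][n:4][c:1](C)[n:7]1` the ring has five atoms, four nitrogens and one carbon. An ethyl group sits on N8 and a methyl group on C1, and N7 stands between those two substituted atoms. N5 and N4 carry no group and complete the ring on the other side.

The step as drawn: `CC[n:8]1[n:5][n:4][c:1](C)[n:7]1>>CC[N-:8][N+:7]#[C:1]C.[N:5]#[N:4]`. As drawn, from left to right, this step is a loss of dinitrogen from a 2,5-disubstituted tetrazole to a nitrile imine.

Reading the two sides against each other, C1-N4 and N8-N5 break, and N4 and N5 leave as `N#N`. What stays is `CC[N-:8][N+:7]#[C:1]C`: the methyl-bearing C1 and the ethyl-bearing N8 are both still bonded to N7, C1-N7 is drawn as a triple bond, N7 carries the plus charge and N8 the minus charge.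

The saddle point and the minima on both sides were optimised at B3LYP-D3(BJ)/def2-SVP. How high does that saddle point stand above the ring? How much energy separates the two ends of the path? How far does each of those numbers differ from one level to another?

Unless something else is named, an energy here is an electronic energy at B3LYP-D3(BJ)/def2-SVP in the gas phase, and a barrier is counted from the minimum at the reactant end of the path. Going from the ring to the saddle point, the calculation finds a 44.7 kcal/mol barrier in electronic energy above the minimum at the reactant end of the path at B3LYP-D3(BJ)/def2-SVP in the gas phase. The product end of the path comes with a 25.6 kcal/mol reaction energy in electronic energy between the minima at the two ends of the path at B3LYP-D3(BJ)/def2-SVP in the gas phase.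

Now the other levels, each a single point on those optimised structures. Two of them are one functional in two basis sets, so take those as a pair.

M06-2X/6-31G(d) comes up with a 52.4 kcal/mol barrier in electronic energy above the minimum at the reactant end of the path at M06-2X/6-31G(d)//B3LYP-D3(BJ)/def2-SVP in the gas phase. The product end now carries a 29.5 kcal/mol reaction energy in electronic energy between the minima at the two ends of the path at M06-2X/6-31G(d)//B3LYP-D3(BJ)/def2-SVP in the gas phase. Against the optimisation level, going from B3LYP-D3(BJ)/def2-SVP to M06-2X/6-31G(d)//B3LYP-D3(BJ)/def2-SVP, in electronic energy in the gas phase, raises the barrier, counted from the minimum at the reactant end of the path, by 7.6 kcal/mol.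

Staying with that functional and changing the basis set, the saddle point stands at a 50.3 kcal/mol barrier in electronic energy above the minimum at the reactant end of the path at M06-2X/6-311+G(d,p)//B3LYP-D3(BJ)/def2-SVP in the gas phase. For the two ends, this single point has a 25.0 kcal/mol reaction energy in electronic energy between the minima at the two ends of the path at M06-2X/6-311+G(d,p)//B3LYP-D3(BJ)/def2-SVP in the gas phase. The shift reads like this: going from B3LYP-D3(BJ)/def2-SVP to M06-2X/6-311+G(d,p)//B3LYP-D3(BJ)/def2-SVP, in electronic energy in the gas phase, raises the barrier, counted from the minimum at the reactant end of the path, by 5.6 kcal/mol.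

On to another functional, PBE0-D3(BJ)/def2-TZVP. Its single point yields a 51.1 kcal/mol barrier in electronic energy above the minimum at the reactant end of the path at PBE0-D3(BJ)/def2-TZVP//B3LYP-D3(BJ)/def2-SVP in the gas phase, and the ends of the path stand apart by a 32.2 kcal/mol reaction energy in electronic energy between the minima at the two ends of the path at PBE0-D3(BJ)/def2-TZVP//B3LYP-D3(BJ)/def2-SVP in the gas phase. Going from B3LYP-D3(BJ)/def2-SVP to PBE0-D3(BJ)/def2-TZVP//B3LYP-D3(BJ)/def2-SVP, in electronic energy in the gas phase, raises the barrier, counted from the minimum at the reactant end of the path, by 6.4 kcal/mol.

That leaves ωB97X-D/6-311+G(d,p), where the ring faces a 51.7 kcal/mol barrier in electronic energy above the minimum at the reactant end of the path at ωB97X-D/6-311+G(d,p)//B3LYP-D3(BJ)/def2-SVP in the gas phase. The product end here carries a 28.8 kcal/mol reaction energy in electronic energy between the minima at the two ends of the path at ωB97X-D/6-311+G(d,p)//B3LYP-D3(BJ)/def2-SVP in the gas phase. Going from B3LYP-D3(BJ)/def2-SVP to ωB97X-D/6-311+G(d,p)//B3LYP-D3(BJ)/def2-SVP, in electronic energy in the gas phase, raises the barrier, counted from the minimum at the reactant end of the path, by 7.0 kcal/mol.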